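`O=[c:6]1[o:1][n:5][c:7](-[c:4]2ccco2)[o:8]1>>O=[C:6]=[O:1].c1co[c:4]([N:5]=[C:7]=[O:8])c1`

`COc1cc[c:4](-[c:7]2[n:5][o:1][c:6](=O)[o:8]2)cc1>>COc1cc[c:4]([N:5]=[C:7]=[O:8])cc1.O=[C:6]=[O:1]`

Taken from left to right as drawn, each of the two reactions is a loss of carbon dioxide from a dioxazolone to an isocyanate (the Lossen type).

Both reactions start from the same five-membered dioxazolone ring, and each carries one substituent on it. In the 2-furyl member and the 4-methoxyphenyl member alike, the left-hand side is one molecule: the ring runs C6, O1, N5, C7, O8 and back to C6, with a carbonyl oxygen on C6 and the substituent on C7. The right-hand side of each is two molecules. One is carbon dioxide, built from C6, O1 and the carbonyl oxygen. The other is the isocyanate, where the chain runs C4, N5, C7, O8. As drawn, C4-N5 forms as the one new bond. C4-C7 breaks, N5-O1 breaks and C6-O8 breaks. C7-O8 rises to a double bond, and O1-C6 rises to a double bond. The one group that differs is the substituent: 2-furyl in the 2-furyl member, 4-methoxyphenyl in the 4-methoxyphenyl member. Its attachment atom is C4, itself an atom whose bonds change: on the left-hand side the group sits on C7, on the right-hand side on N5. In the 2-furyl member the ring oxygen stands next to C4; in the 4-methoxyphenyl member the methoxy group sits on the ring carbon opposite C4.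

Both reaction energies are defined alike: the difference between the separate, relaxed molecules of the two sides, with the left-hand side subtracted; lower means further towards the negative; at 1.0 kcal/mol or less apart, two reaction energies are too close to call; the structures of reactants and products were optimised once, at B3LYP-D3(BJ)/def2-SVP, and their harmonic frequencies come from that level too; the four reaction energies are computed at B3LYP-D3(BJ)/def2-SVP for the gas phase; each free energy is that of ideal gases at 1 atm and 298.15 K; where one molecule becomes two, vibration is traded for the free motion of a further molecule, and the entropy so gained puts the reaction energy in free energy below the electronic one.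

For the reaction energy in electronic energy the calculation returns -43.0 kcal/mol for the 2-furyl member and -38.9 kcal/mol for the 4-methoxyphenyl member; the 2-furyl member's reaction energy is the lower of the two, by 4.1 kcal/mol.

In free energy the 2-furyl member shows a reaction energy of -57.0 kcal/mol, the 4-methoxyphenyl member one of -53.2 kcal/mol; the two differ by 3.8 kcal/mol, with the 2-furyl member the lower.

The difference, the 4-methoxyphenyl member's reaction energy less the 2-furyl member's, is what a formal exchange would cost or give: the 4-methoxyphenyl member's reaction forwards together with the 2-furyl member's backwards.

As the kind of energy changes, the 2-furyl member's reaction energy shifts by -14.0 kcal/mol, the 4-methoxyphenyl member's by -14.3 kcal/mol; the difference between the two changes by 0.3 kcal/mol, from +4.1 kcal/mol to +3.8 kcal/mol.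

For this class the count runs over 269 pairs, which draw on 190 reactions: this change of the kind of energy shifts a reaction energy by 14.1 kcal/mol and the difference within a pair by 0.3 kcal/mol, median sizes; in eight pairs out of ten the difference changes by at most 0.6 kcal/mol; a lower member is named in electronic energy in 104 pairs; in free energy that member stays lower in 93, gives way in none, and the call is too close in 11; this pair is one of the pairs counted for the class.

Looking ahead to the next pair of this class, the difference in electronic energy is kept as the estimate in free energy, with 0.6 kcal/mol either way covering eight cases out of ten; of the 104 ranked pairs the ranking survives in 93; one reaction energy alone shifts by 14.1 kcal/mol in the median, at least double the 0.3 kcal/mol of a difference; what is measured is the change of the kind of energy, not the error of the harmonic treatment.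

The rule, applied to this pair, misses by 0.3 kcal/mol, within the 0.6 kcal/mol allowed; the ranking is the same both times: the 2-furyl member lies lower in electronic energy and in free energy.

How often such an estimate holds was counted on some computed cases of the class; for further cases it may hold less often.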